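Note to self: start at the reactant end of the path, where no bond has started to change, and read the structures: `CCC[C:9](=[O:7])[CH:3]=[C:10]=[O:6].C[C:8](C(F)(F)F)=[O:2]>>CCC[C:9]1=[CH:3][C:10](=[O:6])[O:2][C@:8](C)(C(F)(F)F)[O:7]1`. The step drawn here, read from left to right, is a [4+2] cycloaddition of an alpha-oxoketene with a carbonyl compound to a 1,3-dioxin-4-one.

On the left stand two separate molecules. The first is `CCC[C:9](=[O:7])[CH:3]=[C:10]=[O:6]`. Its ketone carbon C9 is double-bonded to O7 and carries a propyl group. C9 is joined by a single bond to C3, a carbon with one hydrogen, and C3 is double-bonded to C10, the ketene carbon, which in turn is double-bonded to O6. The stretch that reacts in this molecule runs O7, C9, C3, C10: four atoms in a row. The second molecule is `C[C:8](=[O:2])C(F)(F)F`. Its carbonyl carbon C8 is double-bonded to O2 and bears a methyl group and a trifluoromethyl group. The stretch that reacts here is the pair C8 and O2.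

Now what must change to get to the right side? Two bonds form, both between the molecules. O7-C8 forms, joining the ketone oxygen to the carbonyl carbon of the partner. C10-O2 forms, joining the ketene carbon to the partner's oxygen. O7-C9 drops to a single bond, C3-C10 drops to a single bond, and C8-O2 drops to a single bond. C9-C3 rises to a double bond.

The product is `CCC[C:9]1=[CH:3][C:10](=[O:6])[O:2][C@:8](C)(C(F)(F)F)[O:7]1`. It holds a six-membered ring. Going round that ring: C9, C3, C10, O2, C8, O7, and back to C9.

Next, what each reacting atom bears as drawn. C8 bears the methyl group and the trifluoromethyl group, and in the product it is also bonded to O2 and O7, which makes it a stereocentre. C9 bears the propyl group. C3 bears its one hydrogen. C10 bears O6, a carbonyl oxygen on both sides of the arrow. O2 and O7 bear no group of their own.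

How far have O7-C8 and C10-O2 come at the saddle point, and where does that stand among the steps of this class?

Counted from the complex of the two partners, the energies are electronic, at B3LYP-D3(BJ)/def2-SVP in the gas phase; how far a bond has come is measured by the share made of its change in Wiberg bond order from end to end of the path. This step's barrier is 7.2 kcal/mol and its reaction energy -21.4 kcal/mol. The saddle point in numbers: O7-C8 2.08 Å (bond order 0.22) and C10-O2 2.09 Å (bond order 0.20). On the mean the two forming bonds have come 22% of their way at the saddle point; the 91 steps of its class computed alike show a median of 24%, eight of ten between 21% and 31%: this step lies at the lower edge of that span, within a point of its end. Halved at the median of their reaction energies, -23.1 kcal/mol, these steps show a median of 23% at the saddle points of the more downhill half and of 27% in the other half: in this class the bonds have come less far at the saddle points of the more downhill steps; this step is of the less downhill half. Its class beside two others computed alike, in the order of their median reaction energies; each gives that median and the median of how far the bonds have come at the saddle points: 248 steps of the kind a 1,3-dipolar cycloaddition of a diazo compound to an alkyne: -44.2 kcal/mol, 26%; this step's own class, 91 steps: -23.1 kcal/mol, 24%; 697 steps of the kind an electrocyclic ring opening of a cyclobutenone to a vinylketene: -1.1 kcal/mol, 59%. In this step's class the bonds have come within 7 points of the class's median in eight of ten or more of the steps: so much to allow for on a next step of the class; less far the more downhill that next step is.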